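`FC(F)(F)[C:3]([O:2][CH2:9][C:7](Cc1ccccc1)=[CH2:8])=[NH:6]`

Which bonds change in this step, and what margin do I keep when I meet a further step of its class?

Let us take it slowly, from the drawing. A trifluoromethyl group sits on C3, and a benzyl group, a methylene carbon bearing a phenyl ring, sits on C7: `FC(F)(F)[C:3]([O:2][CH2:9][C:7](Cc1ccccc1)=[CH2:8])=[NH:6]>>FC(F)(F)[C:3](=[O:2])[NH:6][CH2:8][C:7](Cc1ccccc1)=[CH2:9]`. The step drawn here, read from left to right, is a [3,3]-sigmatropic rearrangement of an allylic imidate to an amide (the Overman type).

On the left stands the imidate. C3 has no hydrogen; its neighbours are the carbon of the trifluoromethyl group, O2 by a single bond and N6 by a double bond. N6 carries one hydrogen. O2 is tied by a single bond to C9, a methylene carbon, and C9 is bonded to C7. C7 has no hydrogen either, and a double bond joins it to C8, the methylene end of the alkene. The molecule on the right is the amide of trifluoroacetic acid in which N6 carries the allylic chain.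

Now read across the arrow. N6-C8 forms, the new bond between the nitrogen and the methylene end of the alkene. O2-C9 breaks, and O2 leaves the chain. C3-O2 rises to a double bond, the carbonyl of the amide, and N6-C3 drops to a single bond. C9-C7 rises to a double bond, and C7-C8 drops to a single bond. The alkene of the product lies between C7 and C9, with C9 as its methylene end and C8 as the methylene carbon on the nitrogen.

One set of geometries, optimised at B3LYP-D3(BJ)/def2-SVP, serves both levels; the comparison is of electronic energies in the gas phase; a reaction energy is the difference between the reactant and the product, each at its lowest located minimum. At B3LYP-D3(BJ)/def2-SVP this step's reaction energy is -21.2 kcal/mol; at ωB97M-V/def2-TZVP it is -18.9 kcal/mol: a shift of +2.3 kcal/mol. Among the 279 steps counted for this class, the same change of level shifts the reaction energy by +2.6 kcal/mol in the median, by +0.6 kcal/mol to +4.7 kcal/mol in eight of ten; this step is among those counted and lies inside that span. For a further step of this class, the estimate of the reaction energy at ωB97M-V/def2-TZVP is the value at B3LYP-D3(BJ)/def2-SVP plus 2.6 kcal/mol, allowing 2.1 kcal/mol, as far as that span reaches from the median; that margin is on the change of level alone. Applied to this step, the rule turns -21.2 kcal/mol into -18.6 kcal/mol (plus 2.6 kcal/mol); at ωB97M-V/def2-TZVP the calculation gives -18.9 kcal/mol; the two values lie 0.3 kcal/mol apart, inside the margin.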